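`c1cc([C@@H:6]([O:7][CH:4]=[CH2:9])[CH:3]=[CH2:5])ccn1>>c1cc(/[CH:6]=[CH:3]/[CH2:5][CH2:9][CH:4]=[O:7])ccn1`

`O=C[C@@H:6]([O:7][CH:4]=[CH2:9])[CH:3]=[CH2:5]>>O=C/[CH:6]=[CH:3]/[CH2:5][CH2:9][CH:4]=[O:7]`

Taken from left to right as drawn, the one reaction is a Claisen-type [3,3]-sigmatropic rearrangement of an allyl vinyl or allyl aryl ether, sulfide or amine and so is the other.

A single group separates the two reactions: the 4-pyridyl member has a 4-pyridyl ring on C6 where the formyl member has a formyl group. On the left-hand side of each reaction stands an open-chain ether. O7 links C6 to C4, C4 is doubly bonded to C9, and C6 is also bonded to C3, which is doubly bonded to C5. On the right-hand side of each reaction stands one open chain, running from the changed group through C6, C3, C5 and C9 to C4, and ending in an aldehyde at C4 with O7 as its oxygen. The right-hand side has one new bond, C9-C5, a single bond between the two terminal methylene carbons. O7-C6 is gone. C4-O7 rises to a double bond, and C6-C3 rises to a double bond, drawn trans. C9-C4 drops to a single bond, and C3-C5 drops to a single bond. The changed group sits directly on C6 on both sides: on the left-hand side on the carbon whose bond to O7 breaks, on the right-hand side on one end of the C6-C3 double bond.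

Right-hand side less left-hand side, taken between the reactant and the product, each at its lowest located minimum: that is either member's reaction energy; two reaction energies within 1.0 kcal/mol of each other are too close to call; otherwise the more negative one is named as the lower; reactants and products keep the structures optimised at B3LYP-D3(BJ)/def2-SVP, at whichever level their energy is computed; gas phase and electronic energy are common to the four reaction energies. The reaction energies at B3LYP/def2-SVP are -25.8 kcal/mol (the formyl member) and -23.5 kcal/mol (the 4-pyridyl member); the two differ by 2.3 kcal/mol, with the formyl member the lower. Taken at B3LYP-D3(BJ)/def2-SVP, the reaction energy is -25.1 kcal/mol in the formyl member's case and -21.1 kcal/mol in the 4-pyridyl member's, so that the formyl member lies 4.0 kcal/mol lower. The difference, the 4-pyridyl member's reaction energy less the formyl member's, is what a formal exchange would cost or give: the 4-pyridyl member's reaction forwards together with the formyl member's backwards. On going from B3LYP/def2-SVP to B3LYP-D3(BJ)/def2-SVP the reaction energy of the formyl member shifts by +0.7 kcal/mol, the one of the 4-pyridyl member by +2.4 kcal/mol; that takes the difference from +2.3 kcal/mol to +4.0 kcal/mol: a change of 1.7 kcal/mol. Within the class (1,479 counted pairs from 1,517 reactions), the median sizes are 1.5 kcal/mol for the shift of a reaction energy and 0.7 kcal/mol for the change of a difference; in eight pairs out of ten the change stays at 1.5 kcal/mol or less; of 1,088 pairs with a lower member at B3LYP/def2-SVP, that member is still the lower at B3LYP-D3(BJ)/def2-SVP in 931, the other one in 5, and the call is too close in 152; that count includes this pair. For a pair of the class that was not counted, carry the difference at B3LYP/def2-SVP over unchanged; eight times out of ten the difference at B3LYP-D3(BJ)/def2-SVP lies within 1.5 kcal/mol of that; in 931 of the 1,088 ranked pairs the lower member stays the same; the 0.7 kcal/mol of a difference compares with 1.5 kcal/mol for a reaction energy on its own: at least double; whether either level is right in itself, these counts do not say. This pair's own difference changes by 1.7 kcal/mol between the two settings, outside the rule's 1.5 kcal/mol; at B3LYP/def2-SVP as at B3LYP-D3(BJ)/def2-SVP, the lower reaction energy belongs to the formyl member.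

How often such an estimate holds was counted on some computed cases of the class; for further cases it may hold less often.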